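Start with the drawn reactant, `C=C(O)[CH:7]([C-:2]=[NH2+:5])[NH2:4]`. C7 is a saturated carbon that carries three groups: the amino nitrogen N4, the enol unit, and C2. C2 is drawn with a negative formal charge and a double bond to N5, which bears the positive formal charge. The product `C=C(O)[CH:7]=[C:2]([NH2:4])[NH2:5]` has no formal charges, and both nitrogens sit on C2. To get there, the amino group has to hop to the neighbouring carbon. C2-N4 forms. N4-C7 breaks. C2-C7 rises to a double bond, and C2-N5 drops to a single bond. At the saddle point C2, N4 and C7 make a ring of three atoms.

How would one picture that ring from the structures alone? The forecaster reasoned that a charge-separated molecule collapsing to a neutral, conjugated one should release a lot of energy, so that the nitrogen would have travelled only part of the way at the top. It expected the old bond to C7 to be stretched while the new contact to C2 would still be long. The forecaster concluded that the breaking bond would have gone further in bond order than the forming one. It also thought that the overlap in the small ring would be poor, so that the climb should cost a good deal.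

Now the optimised saddle point, where C2-N4 at the transition state, 1.46 Å, is shorter than N4-C7, 1.82 Å. For the new bond, the blind forecast of 2.00 Å for C2-N4 at the transition state is 0.54 Å longer than the calculated value. The forecast of 1.75 Å for N4-C7 is 0.07 Å shorter than the calculated value and counts as a hit.

How far has each bond come? Here charges are IAO charges and bond orders are Wiberg bond orders in the IAO basis, at B3LYP-D3(BJ)/def2-SVP. By that count C2-N4 stands at 85% of its change in bond order at the transition state, and N4-C7 stands at 46% of its change in bond order. On the question of which bond is further on, the blind forecast that N4-C7 would be further along than C2-N4 at the transition state does not hold: C2-N4 is further along than N4-C7 at the transition state. Followed from one end to the other, along the path C2-N4 changes before N4-C7, and along the path the bonds change in one stage.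

What remains is the height of the climb and where the step ends. For the energies, the level is M06-2X/def2-TZVP//B3LYP-D3(BJ)/def2-SVP in the gas phase and the energies are given in electronic energy, unless something else is named; a barrier is counted from the minimum at the reactant end of the path. The step closes with a -45.9 kcal/mol reaction energy in electronic energy between the minima at the two ends of the path at M06-2X/def2-TZVP//B3LYP-D3(BJ)/def2-SVP in the gas phase. The way up comes out as a 45.1 kcal/mol barrier in electronic energy above the minimum at the reactant end of the path at M06-2X/def2-TZVP//B3LYP-D3(BJ)/def2-SVP in the gas phase. Against that number, the blind forecast of 28.0 kcal/mol for the barrier in electronic energy above the minimum at the reactant end of the path at M06-2X/def2-TZVP//B3LYP-D3(BJ)/def2-SVP in the gas phase lies 17.1 kcal/mol under the calculated value.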